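`Cc1cc(-c2ccoc2)c[n:8][c:5]1[N:1]=[N+:6]=[N-:9]`

What can be trusted before any energy is on the table? Only the drawing. The azide chain N1, N6, N9 hangs on C5, and C5 is bonded to the ring nitrogen N8. The ring carbon on the other side of C5 carries a methyl group, and a furan ring stands on the ring carbon opposite C5. The reaction as drawn is `Cc1cc(-c2ccoc2)c[n:8][c:5]1[N:1]=[N+:6]=[N-:9]>>Cc1cc(-c2ccoc2)c[n:8]2[c:5]1[n:1][n:6][n:9]2`. One bond forms: N8-N9, joining the end of the chain to the ring nitrogen. The product carries a five-membered ring fused to the six-membered ring. The step drawn here, read from left to right, is an azide-tetrazole ring closure.

What should this closure cost? The forecaster reasoned that the barrier would have to pay for bending the azide and bringing N9 near N8. The furan ring should donate into the pyridine ring and make N8 a better nucleophile, which should lower the barrier a little. The forecaster expected the closed form to end below the open azide. The forecaster reasoned that the pyridine ring and the azide would pay part of the price of the new bond. The methyl group beside C5 should push the product a bit further down.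

Any barrier needs its terms stated first. Energies are given in electronic energy at ωB97M-V/def2-TZVP//B3LYP-D3(BJ)/def2-SVP in the gas phase and a barrier is counted from the reactant at its lowest located minimum, unless something else is named. How high, then, is the saddle point? The calculation gives a barrier of 19.5 kcal/mol in electronic energy above the reactant at its lowest located minimum at ωB97M-V/def2-TZVP//B3LYP-D3(BJ)/def2-SVP in the gas phase. Concerning that height, the blind forecast of 22.0 kcal/mol for the barrier in electronic energy above the reactant at its lowest located minimum at ωB97M-V/def2-TZVP//B3LYP-D3(BJ)/def2-SVP in the gas phase proved 2.5 kcal/mol too high.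

Is bare electronic energy the right kind to quote? Zero-point energy enters next, and the computed value is a barrier of 19.0 kcal/mol in electronic energy with zero-point energy above the reactant at its lowest located minimum at ωB97M-V/def2-TZVP//B3LYP-D3(BJ)/def2-SVP in the gas phase. Enthalpy comes after that, with a barrier of 18.4 kcal/mol in enthalpy above the reactant at its lowest located minimum at ωB97M-V/def2-TZVP//B3LYP-D3(BJ)/def2-SVP in the gas phase. A free energy asks for two further decisions: the treatment of the low modes and the standard state. The harmonic treatment brings a barrier of 19.8 kcal/mol in free energy (harmonic, 1 atm) above the reactant at its lowest located minimum at ωB97M-V/def2-TZVP//B3LYP-D3(BJ)/def2-SVP in the gas phase. The low modes after Grimme bring a barrier of 19.6 kcal/mol in free energy (low modes after Grimme, 1 atm) above the reactant at its lowest located minimum at ωB97M-V/def2-TZVP//B3LYP-D3(BJ)/def2-SVP in the gas phase. The standard state of a free energy for dissolved species fixes the concentration at unit molarity, in place of a fixed pressure. The harmonic treatment then has a barrier of 19.8 kcal/mol in free energy (harmonic, 1 M) above the reactant at its lowest located minimum at ωB97M-V/def2-TZVP//B3LYP-D3(BJ)/def2-SVP in the gas phase. The Grimme treatment then has a barrier of 19.6 kcal/mol in free energy (low modes after Grimme, 1 M) above the reactant at its lowest located minimum at ωB97M-V/def2-TZVP//B3LYP-D3(BJ)/def2-SVP in the gas phase.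

Does the count depend on where it starts? The minimum at the reactant end of the path is a starting point of its own. Counting from it, the calculation has a barrier of 19.5 kcal/mol in electronic energy above the minimum at the reactant end of the path at ωB97M-V/def2-TZVP//B3LYP-D3(BJ)/def2-SVP in the gas phase.

Where does the step lead? The computed path ends on a reaction energy that comes to -5.8 kcal/mol in electronic energy between the minima at the two ends of the path at ωB97M-V/def2-TZVP//B3LYP-D3(BJ)/def2-SVP in the gas phase. The same path also carries a reaction energy that comes to 0.3 kcal/mol in electronic energy between the minima at the two ends of the path at B3LYP-D3(BJ)/def2-SVP in the gas phase. Another count yields a reaction energy that comes to -5.7 kcal/mol in electronic energy between the reactant and the product, each at its lowest located minimum at ωB97M-V/def2-TZVP//B3LYP-D3(BJ)/def2-SVP in the gas phase. The blind forecast of -6.0 kcal/mol for the reaction energy in electronic energy between the reactant and the product, each at its lowest located minimum at ωB97M-V/def2-TZVP//B3LYP-D3(BJ)/def2-SVP in the gas phase proved 0.3 kcal/mol too low, which counts as a hit.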